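The reaction `F/[CH:6]=[CH:3]/[CH:7]=[CH2:8].O=C[C:2](F)=[CH2:9]>>O=C[C@@:2]1(F)[CH2:8][CH:7]=[CH:3][C@@H:6](F)[CH2:9]1` carries its substituents on the reacting atoms themselves. In `O=C[C:2](F)=[CH2:9]`, C2 bears both a fluorine and the formyl group, while the other end of that double bond, C9, is a methylene end. In `F/[CH:6]=[CH:3]/[CH:7]=[CH2:8]`, the terminal carbon C6 bears a fluorine, and the opposite terminus, C8, is a methylene end. The inner carbons C3 and C7 carry hydrogen alone.

Two bonds form, C8-C2 and C6-C9, and they close the six-membered ring of `O=C[C@@:2]1(F)[CH2:8][CH:7]=[CH:3][C@@H:6](F)[CH2:9]1`. C7-C3 rises to a double bond. C8-C7, C3-C6 and C2-C9 each drop to a single bond. In the product, C2 keeps its fluorine and its formyl group as a ring carbon, and C6 keeps its fluorine.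

As drawn, from left to right, this step is a Diels-Alder reaction.

The saddle point and the minima on both sides were optimised at B3LYP-D3(BJ)/def2-SVP. At the saddle point the reacting atoms form a ring of six atoms; its shape is endo, with the formyl group as the reference, and s-cis. The two further levels, PBE0-D3(BJ)/def2-SVP and ωB97X-D/def2-SVP, are single points on those geometries. How high is the barrier of this step, and how much energy separates its two sides? What does each further level give for these two quantities, and how large is the shift in the barrier against the level of the geometry?

Unless something else is named, barriers are counted from the separated molecules and given in electronic energy, in the gas phase, at B3LYP-D3(BJ)/def2-SVP.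

For the saddle point, the calculation arrives at a barrier that comes to 10.1 kcal/mol above the separated molecules, in electronic energy at B3LYP-D3(BJ)/def2-SVP in the gas phase. The passage from the two reactants to the product carries a reaction energy that comes to -46.4 kcal/mol between the separate, relaxed molecules of the two sides, in electronic energy at B3LYP-D3(BJ)/def2-SVP in the gas phase.

The discussion turns next to the single point with PBE0-D3(BJ)/def2-SVP. For the saddle point, this calculation yields a barrier that comes to 8.4 kcal/mol above the separated molecules, in electronic energy at PBE0-D3(BJ)/def2-SVP//B3LYP-D3(BJ)/def2-SVP in the gas phase. Its figure for the whole step is a reaction energy that comes to -55.5 kcal/mol between the separate, relaxed molecules of the two sides, in electronic energy at PBE0-D3(BJ)/def2-SVP//B3LYP-D3(BJ)/def2-SVP in the gas phase. With B3LYP-D3(BJ)/def2-SVP as the reference, PBE0-D3(BJ)/def2-SVP//B3LYP-D3(BJ)/def2-SVP gives a barrier, counted from the separated molecules, that is 1.7 kcal/mol lower, in electronic energy in the gas phase.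

The remaining single point uses ωB97X-D/def2-SVP. On the saddle point it returns a barrier that comes to 14.6 kcal/mol above the separated molecules, in electronic energy at ωB97X-D/def2-SVP//B3LYP-D3(BJ)/def2-SVP in the gas phase. The two sides of the step are separated by a reaction energy that comes to -53.5 kcal/mol between the separate, relaxed molecules of the two sides, in electronic energy at ωB97X-D/def2-SVP//B3LYP-D3(BJ)/def2-SVP in the gas phase. With B3LYP-D3(BJ)/def2-SVP as the reference, ωB97X-D/def2-SVP//B3LYP-D3(BJ)/def2-SVP gives a barrier, counted from the separated molecules, that is 4.5 kcal/mol higher, in electronic energy in the gas phase.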